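Look at the reactant `C=[CH:3][CH:5](N)[C:2](=C)[C:8](C)=[CH2:4]` and see what sits on the reacting atoms. C3 is the inner carbon of a vinyl group and carries H3. Next to it comes C5, a saturated carbon that bears the amino group. C5 is joined to C2, which carries a methylene group of its own and is linked to C8. C8 holds a methyl group and the terminal methylene C4. What has to happen to reach `C=[C:2]=[C:8](C)[CH3:4]` and `C=[C:3]=[CH:5]N`? The bond H3-C3 breaks, the bond C4-H3 forms, and the bond C2-C5 breaks. C5-C3 rises to a double bond, C8-C2 rises to a double bond, and C4-C8 drops to a single bond. The reacting atoms form a ring of six atoms at the transition state, and the molecule leaves as two pieces.

What would you say from the structures alone? A forecaster who saw no number reasoned that the hydrogen sits on an unsaturated carbon, so that its bond should be costly to break. It reasoned that two cumulated products would be poorer in energy than the conjugated reactant, so the barrier was expected to come out accordingly. The forecaster thought that the amino group and the methyl group would help without making up for that cost. The hydrogen was expected to lie midway between its two carbons at the top, so that H3-C3 and C4-H3 would change together. The forecaster pictured a transition state in the middle of the path, and it expected a single stage.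

Now walk the path with me. Two conventions come in here, each said once: what follows is electronic energy at B3LYP-D3(BJ)/def2-SVP in the gas phase wherever nothing else is named, with each barrier counted from the minimum at the reactant end of the path, and the bond orders are of Wiberg's kind, in the IAO basis.

Where do the atoms stand on the way up? Keep your eye on the carbon-carbon bond and on the hydrogen: at 26% of the stretch of the path in which the bonds change the electronic energy at B3LYP-D3(BJ)/def2-SVP in the gas phase is 41.8 kcal/mol above the minimum at the reactant end of the path, with C4-H3 at 1.95 Å (bond order 0.05), H3-C3 at 1.09 Å (0.88), C2-C5 at 2.07 Å (0.67).

Which bond should you watch next? Turn to the hydrogen and its two carbon partners beyond the top, where at 76% of that stretch the energy is 66.2 kcal/mol, with C4-H3 at 1.28 Å (bond order 0.60), H3-C3 at 1.49 Å (0.32), C2-C5 at 2.63 Å (0.14).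

How do the bonds take their turns? In the calculation, along the path C2-C5 changes before C4-H3. The same question can be put for the old bond to hydrogen: along the path C2-C5 changes before H3-C3.

And where is the top? The answer is that the transition state comes at 72% of the stretch of the path in which the bonds change. Judged by the bonds themselves, the blind forecast that the transition state would be central holds: judged by how far the bond changes have come, the transition state is central.

How high is it? The path's own top corresponds to a barrier of 68.0 kcal/mol in electronic energy above the minimum at the reactant end of the path at B3LYP-D3(BJ)/def2-SVP in the gas phase. Beside it stands the value from the second level, a barrier of 79.1 kcal/mol in electronic energy above the minimum at the reactant end of the path at ωB97M-V/def2-TZVP//B3LYP-D3(BJ)/def2-SVP in the gas phase.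

That leaves the reckoning. On the height, the blind forecast of 48.0 kcal/mol for the barrier in electronic energy above the minimum at the reactant end of the path at B3LYP-D3(BJ)/def2-SVP in the gas phase lies 20.0 kcal/mol under the calculated value. The blind forecast that the path would run in one stage holds: along the path the bonds change in one stage. As for the two bonds to H3, the forecast that the two bonds would change together along the path is left without a verdict here.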